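`Cl[C:9]1=[CH:6]CC[CH:5]=[CH:4]1.O=C[CH:8]=[CH2:7]`

Are C6-C7 and C5-C8 the bonds to be made in `Cl[C:9]1=[CH:6]CC[CH:5]=[CH:4]1.O=C[CH:8]=[CH2:7]>>O=C[C@@H:8]1[C@H:5]2CC[C@H:6]([C:9](Cl)=[CH:4]2)[CH2:7]1`, and what happens to the bonds around them? As drawn, from left to right, this step is a Diels-Alder reaction.

C6-C7 and C5-C8 are new bonds on the product side. No bond breaks outright. Each of C6-C9, C4-C5 and C7-C8 drops to a single bond, and C9-C4 rises to a double bond.

What are the two molecules on the left? The diene is a six-membered ring with the double bonds C6-C9 and C4-C5, joined through the single bond C9-C4. Two methylene carbons complete the ring between C5 and C6. Chlorine sits on C9, an inner carbon of the diene, while C4, C5 and C6 each carry one hydrogen. The dienophile is a three-carbon aldehyde: C7 is its methylene end, double-bonded to C8, and C8 carries the formyl group and one hydrogen.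

What is the molecule on the right? It is one bicyclic aldehyde built from both partners. C5 and C6 are its bridgeheads, and three bridges of two atoms each run between them: the two methylene carbons, the pair C4 and C9, and the pair C8 and C7. The ring closed by the new bonds has six atoms: C4, C5, C8, C7, C6 and C9.

The two levels differ in how the energy is computed, not in the structures: the geometries are those of B3LYP-D3(BJ)/def2-SVP; by reaction energy is meant the difference between the separate, relaxed molecules of the two sides; electronic energies in the gas phase are used throughout. This step's reaction energy reads -35.3 kcal/mol at M06-2X/def2-TZVP and -38.3 kcal/mol at ωB97M-V/def2-TZVP, a shift of -3.0 kcal/mol. Over 4,069 counted steps of this class, the shift has a median of -2.7 kcal/mol, eight of ten from -4.1 kcal/mol to -1.8 kcal/mol; this step is among those counted and lies inside that span. As to a further step of the class, the estimate of the reaction energy at ωB97M-V/def2-TZVP is the value at M06-2X/def2-TZVP less 2.7 kcal/mol, give or take 1.4 kcal/mol, as far as that span reaches from the median; the margin tells how well the one level can stand in for the other in this class, not how accurate either is. Worked on this step, -35.3 kcal/mol less 2.7 kcal/mol makes -38.0 kcal/mol, against -38.3 kcal/mol at ωB97M-V/def2-TZVP; the difference, 0.3 kcal/mol, is inside the margin.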